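`Br[C@H:5]1[CH2:2][C:8](c2ccccc2)=[N:3]1>>Br/[CH:5]=[N:3]\[C:8](c1ccccc1)=[CH2:2]`

`CC(=O)[C@@H:5]1[CH2:2][C:8](c2ccccc2)=[N:3]1>>CC(=O)/[CH:5]=[N:3]\[C:8](c1ccccc1)=[CH2:2]`

One class holds both reactions shown: taken from left to right as drawn, either one is a four-electron ring opening of a 1-azetine.

One group separates the two structures: the bromo member carries a bromine atom on C5, and the acetyl member carries an acetyl group there, bonded through its carbonyl carbon. On the left-hand side of each reaction stands a four-membered ring of one nitrogen atom and three carbon atoms. Around that ring, C5 is bonded to C2, C2 to C8, C8 to N3 by a double bond, and N3 to C5. On the right-hand side of each reaction the ring is gone, and an open chain stands in its place, with a methylene end at C2 and C5 at the other end. In both reactions C2-C5 breaks, and no bond forms between atoms that are unbonded on the left-hand side. C2-C8 rises to a double bond. N3-C5 rises to a double bond. C8-N3 drops to a single bond. The changed group stands directly on C5, an atom whose bonds change, on each side of the reaction: on a ring atom on the left-hand side, and on the carbon end of the N3-C5 double bond on the right-hand side.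

Either member's reaction energy is a difference between the reactant and the product, each at its lowest located minimum: right-hand side less left-hand side; neither the kind of energy nor the medium changes: each number is an electronic reaction energy in the gas phase; reaction energies are ranked with their signs, the more negative being the lower, and not ranked at 1.0 kcal/mol or less apart; structures are not part of the comparison: reactants and products are those optimised at B3LYP-D3(BJ)/def2-SVP for both levels.

At B3LYP/def2-SVP the reaction energy of the bromo member is -4.1 kcal/mol and that of the acetyl member 3.9 kcal/mol; the two differ by 8.0 kcal/mol, with the bromo member the lower.

At B3LYP-D3(BJ)/def2-SVP, -5.4 kcal/mol is computed as the reaction energy of the bromo member, 1.5 kcal/mol as that of the acetyl member, so that the bromo member lies 6.9 kcal/mol lower.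

On paper, the acetyl member's reaction forwards and the bromo member's backwards add up to an exchange, whose energy is the acetyl member's reaction energy less the bromo member's.

The shifts from B3LYP/def2-SVP to B3LYP-D3(BJ)/def2-SVP are -1.3 kcal/mol (the bromo member) and -2.4 kcal/mol (the acetyl member); that takes the difference from +8.0 kcal/mol to +6.9 kcal/mol: a change of 1.1 kcal/mol.

Within the class (399 counted pairs from 336 reactions), the median shift of a reaction energy is 1.0 kcal/mol in size, the median change of a difference 0.3 kcal/mol; eight in ten differences change by 0.7 kcal/mol or less; a lower member can be named at B3LYP/def2-SVP in 312 pairs: at B3LYP-D3(BJ)/def2-SVP the same member is lower in 297, the other in 1, and the call is too close in 14; this pair is part of that count.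

On a further pair from this class, no correction is applied: the difference at B3LYP/def2-SVP is taken over at B3LYP-D3(BJ)/def2-SVP, and eight times out of ten that misses by 0.7 kcal/mol or less; in 297 of the 312 ranked pairs the lower member stays the same; one reaction energy alone shifts by 1.0 kcal/mol in the median, at least double the 0.3 kcal/mol of a difference; what is measured is the change of level, not the error of either level.

This pair: a change of 1.1 kcal/mol in the difference, outside the 0.7 kcal/mol that covers eight pairs in ten; and the bromo member keeps the lower reaction energy from B3LYP/def2-SVP to B3LYP-D3(BJ)/def2-SVP.

How often such an estimate holds was counted on some computed cases of the class; for further cases it may hold less often.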